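In `C[N+:1](C)([C@@H:4](c1ccc(Br)cc1)[CH:7]=[CH2:5])[O-:2]>>C[N:1](C)[O:2][CH2:5]/[CH:7]=[CH:4]\c1ccc(Br)cc1`, the bond C5-O2 has to be made and the bond C4-N1 has to be broken. The step drawn here, read from left to right, is a [2,3]-Meisenheimer rearrangement of an allylic amine oxide. The reactant is a neutral molecule with two formal charges: N1 is a quaternary nitrogen with a positive charge, bearing two methyl groups, C4 and O2, and O2 carries the negative charge. C4 is a stereocentre. Beyond N1 it bears one hydrogen, a para-bromophenyl ring and a vinyl group, whose inner carbon is C7 and whose terminal methylene carbon is C5. O2 and C5 stand unbonded at the two ends of the chain O2, N1, C4, C7, C5. With the two changes named above, C5-C7 drops to a single bond and C7-C4 rises to a double bond. The product carries an uncharged N1 bound to O2, and O2 now bears C5. C4 is an alkene carbon, and C5 and the aryl ring stand cis across the new double bond as drawn. The geometries come from B3LYP-D3(BJ)/def2-SVP; the barriers, electronic energies in the gas phase, count from the reactant at its lowest located minimum. At M06-2X/def2-TZVP this step's barrier is 22.9 kcal/mol, at ωB97M-V/def2-TZVP 22.7 kcal/mol: a move by -0.2 kcal/mol. The class's own record, 33 steps computed alike: a median move of -1.5 kcal/mol, eight of ten from -1.9 kcal/mol to +0.2 kcal/mol: this step lies inside that span. A median move of -1.5 kcal/mol is less than the scatter around it: the allowance counts for more than the median; the barrier at ωB97M-V/def2-TZVP of a next step computed alike is estimated by its barrier at M06-2X/def2-TZVP with the class's median added, give or take 1.7 kcal/mol: eight of ten or more of the counted steps lay inside. With nothing added this step's barriers at M06-2X/def2-TZVP and at ωB97M-V/def2-TZVP lie 0.2 kcal/mol apart; with the median added the sum reads 21.4 kcal/mol and misses by 1.3 kcal/mol: within the allowance; for this one step adding the median widens the miss. This step is itself among the 33 steps counted.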